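What sits on the reacting atoms in `O=[C:9]=[CH:4]/[CH:6]=[CH:3]\[CH:1]=[CH2:8]>>O=[C:9]1[CH2:8][CH:1]=[CH:3][CH:6]=[CH:4]1`? C9 is the central carbon of a ketene group, double-bonded to the oxygen and to C4, and C8 is a methylene end, double-bonded to C1. As drawn, from left to right, this step is a six-electron ring closure of a dienylketene to a cyclohexa-2,4-dienone. On the left you have an open chain, with the ketene group at one end, the methylene end at the other, and a double bond joining C6 and C3 in the middle. On the right you have a ring of six carbons with a ketone at C9. Which bond is new? C9-C8, which closes the ring. Which bonds are gone? None outright; you see the change in the bond orders along the chain. C9-C4 drops to a single bond, C6-C3 drops to a single bond and C1-C8 drops to a single bond. C4-C6 rises to a double bond and C3-C1 rises to a double bond. In the ring, C8 is a methylene group between the carbonyl carbon C9 and C1.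

Electronic energies in the gas phase are used throughout; each reaction energy is taken between the reactant and the product, each at its lowest located minimum; one set of geometries, optimised at B3LYP-D3(BJ)/def2-SVP, serves both levels. This step's reaction energy is -23.7 kcal/mol at M06-2X/def2-TZVP and -26.1 kcal/mol at ωB97M-V/def2-TZVP: the reaction energy shifts by -2.4 kcal/mol. In this class, with 127 steps counted, the shift has its median at -2.3 kcal/mol; -3.1 kcal/mol to -1.8 kcal/mol holds eight of ten; among those counted, this step lies inside that span. On a further step of the class, its reaction energy at M06-2X/def2-TZVP less 2.3 kcal/mol stands for the one at ωB97M-V/def2-TZVP; 0.8 kcal/mol is the margin, as far as that span reaches from the median; what the margin covers is the shift's spread among the counted steps, not the error of either level. For this step the rule yields -23.7 kcal/mol less 2.3 kcal/mol, that is -26.0 kcal/mol, against -26.1 kcal/mol at ωB97M-V/def2-TZVP, 0.1 kcal/mol away, inside the margin.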